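Which groups sit on the reacting atoms of `C/[CH:4]=[N:9]/O.[OH:8][CH:5]([NH2:7])[CH3:3]>>[O:8]=[CH:5][NH2:7].C[CH:4]([NH:9]O)[CH3:3]`? In the oxime `C/[CH:4]=[N:9]/O`, C4 carries a methyl group and a hydrogen and is doubly bonded to N9, and N9 carries a hydroxyl group. In the amino alcohol `[CH3:3][CH:5]([NH2:7])[OH:8]`, C5 carries four groups: the methyl carbon C3, the amino nitrogen N7, the hydroxyl oxygen O8 and a hydrogen. H8 is the hydrogen on O8. No atom carries a formal charge in any of the four structures as drawn.

What is called its class here: steps of two public data sets, computed anew, whose bonds form, break and change in order between the same elements and in the same pattern as this one's.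

Which bonds must break and which must form? Two bonds break: C5-C3 and O8-H8. Two bonds form: C3-C4 and H8-N9. The methyl carbon C3 leaves C5 and ends on C4, and H8 leaves O8 and ends on N9. Both pass from the amino alcohol to the oxime.

What becomes of the bonds that stay? C5-O8 rises to a double bond and C4-N9 drops to a single bond. C5-N7 is drawn as a single bond on both sides.

Which atoms make up the ring at the saddle point? Six of the seven named atoms form it: C3, C4, N9, H8, O8 and C5. The bond C5-N7 lies outside it.

What is new in the products? C5 is now the carbonyl carbon of formamide `[NH2:7][CH:5]=[O:8]`, with the amino group N7 still on it. In `C[CH:4]([CH3:3])[NH:9]O`, C4 bears two methyl groups, and N9 bears the former H8 beside its hydroxyl group.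

Gas phase, electronic energies, barriers from the separated molecules; the geometries come from B3LYP-D3(BJ)/def2-SVP.

At M06-2X/def2-TZVP this step's barrier is 66.3 kcal/mol, at ωB97M-V/def2-TZVP 66.3 kcal/mol: a move by 0.0 kcal/mol. In its class, 130 steps computed alike, the same change comes to +0.6 kcal/mol in the median and to between -0.6 kcal/mol and +1.4 kcal/mol in eight of ten: this step lies inside that span. The barrier at M06-2X/def2-TZVP with the class's median added came within 1.2 kcal/mol of the barrier at ωB97M-V/def2-TZVP in eight of ten or more of these steps: allow for as much on a next step of the class. On this step itself 66.3 kcal/mol with the median added gives 66.9 kcal/mol, 0.6 kcal/mol from the 66.3 kcal/mol at ωB97M-V/def2-TZVP: within that allowance; with nothing added the two barriers lie 0.0 kcal/mol apart; this step is one of the 130 steps counted.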